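We begin with what the forecaster can see: the drawn structures, the bonds that change, the medium and the question, and no number of the calculation. On the board we draw the step: `c1c2c(nc(o2)-c2cccc3[c:1]([Cl:7])cc(Cl)nc32)ccc1.c1ccc[c:2](c1)[O-:9]>>o1c(nc2c1cccc2)-c1c2c([c:1](cc(n2)Cl)[O:9][c:2]2ccccc2)ccc1.[Cl-:7]`. In kind, the step is an attack of an anion at an aromatic carbon that carries a halogen. Reading the drawing, O9 forms a new bond to C1 and C1-Cl7 breaks, which releases chloride. The other chlorine stays in place in the product.

Let us retell the reasoning from the structures. The forecaster reasoned that C1 stood para-like to the ring nitrogen, so charge entering the ring could sit on that nitrogen. The forecaster reasoned that the second chlorine would add inductive withdrawal. It reasoned that the charge on the phenoxide was delocalised, so the attack would need a close approach before the ring accepted the charge. The forecaster expected C1-Cl7 to be stretched at the saddle point. For the barrier, the forecaster argued that the two partners would be bound in the gas phase by ion-dipole contacts and hydrogen contacts to ring hydrogens, and that this binding would be partly given up at the transition state. The forecaster expected the ring to lose aromatic character as well. The forecaster thought the activated ring would offset that cost, and it concluded with a figure for the barrier.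

Now we turn to the calculation. How high does the barrier lie? The measure is gas-phase electronic energy, from the partners' complex. The source of both geometries and energies is OrbMol v2, a neural network potential. The computed step has a barrier that comes to 6.6 kcal/mol. The blind forecast of 14.0 kcal/mol for the barrier came out 7.4 kcal/mol too high. For the step as a whole we write down a -23.0 kcal/mol reaction energy from one end of the path to the other, the products lying together as one complex. The barrier starts from a single arrangement and conformer of the partners, and a lower one may exist.

What does the saddle point look like? Wiberg bond orders and charges were taken from GFN2-xTB. Between the two reacting molecules, the phenoxide has given up electron density at the transition state, and the substrate has taken up electron density at the transition state. Inside the phenoxide, we note C2-O9 with a bond order of 1.23 at the transition state.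

Next comes the bond between the partners. The product carries a C1-O9 distance of 1.36 Å at the product end of the path. The saddle point has C1-O9 with a bond order of 0.38 at the transition state, with C1-O9 at 1.92 Å at the transition state. The forecast of 1.90 Å for C1-O9 turned out 0.02 Å too short.

That leaves the chlorine. The reactant has C1-Cl7 of length 1.73 Å at the reactant end. Across from it we set C1-Cl7 with a bond order of 0.93 at the transition state, with C1-Cl7 of length 1.77 Å in the transition state. The guess of 2.05 Å for C1-Cl7 turned out 0.28 Å too long. The potential was built to copy ωB97M-V with def2-TZVPD. To match DFT on similar steps, the energy of the saddle point was lowered by three tenths of a kcal/mol.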